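Two bonds have to be broken in `COC(=O)[C:5]1=[C:3](OC(F)(F)F)[C@@H:2]2CC[C@H:1]1[C:4]2=[O:9]>>COC(=O)[C:5]1=[CH:1]CC[CH:2]=[C:3]1OC(F)(F)F.[C-:4]#[O+:9]`: C2-C4 and C1-C4, the links that tie C4 to the ring. As drawn, no bond forms. In the reactant, C4 carries O9 and bridges C1 and C2. C1 and C2 are also joined through two methylene groups on one side and through C5 and C3 on the other. C5 bears the ester group, and C3 bears the trifluoromethoxy group. Once C4 and O9 have left as carbon monoxide, a six-membered ring remains. In that drawn product, C3-C5 drops to a single bond, C2-C3 rises to a double bond and C5-C1 rises to a double bond, while in the carbon monoxide C4-O9 rises to a triple bond.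

As drawn, from left to right, this step is a cheletropic loss of carbon monoxide from a cyclic ketone to a diene.

What has to be known now? How high is the saddle point between these two ends? Which number does the word barrier stand for? Does that number stay put when the method changes and the structures do not? And where does the step lead in energy?

A barrier quoted alone tells a sceptic nothing until its terms are stated. Unless something else is named, an energy here is an electronic energy at ωB97M-V/def2-TZVP on geometries from B3LYP-D3(BJ)/def2-SVP in the gas phase and a barrier is counted from the reactant at its lowest located minimum. On those terms, the climb from the bicyclic ketone comes out as a 36.2 kcal/mol barrier at ωB97M-V/def2-TZVP//B3LYP-D3(BJ)/def2-SVP in the gas phase, in electronic energy, above the reactant at its lowest located minimum.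

Is this figure tied to one method? Level after level on the same structures (the saddle point and the minima on both sides, from B3LYP-D3(BJ)/def2-SVP), the barrier in electronic energy above the reactant at its lowest located minimum in the gas phase reads 33.6 kcal/mol at B3LYP-D3(BJ)/def2-SVP, 33.3 kcal/mol at B3LYP/6-31G(d), 33.7 kcal/mol at M06-2X/def2-TZVP, 40.6 kcal/mol at PBE0-D3(BJ)/def2-SVP and 36.2 kcal/mol at ωB97M-V/def2-TZVP.

Each value can now be held against the one from the level that produced the geometries. For the first pair, going from B3LYP-D3(BJ)/def2-SVP to B3LYP/6-31G(d)//B3LYP-D3(BJ)/def2-SVP, in electronic energy in the gas phase, moves the barrier, counted from the reactant at its lowest located minimum, by 0.3 kcal/mol: the two values count as about the same. For the second pair, going from B3LYP-D3(BJ)/def2-SVP to M06-2X/def2-TZVP//B3LYP-D3(BJ)/def2-SVP, in electronic energy in the gas phase, moves the barrier, counted from the reactant at its lowest located minimum, by 0.1 kcal/mol: the two values count as about the same. For the third pair, going from B3LYP-D3(BJ)/def2-SVP to PBE0-D3(BJ)/def2-SVP//B3LYP-D3(BJ)/def2-SVP, in electronic energy in the gas phase, raises the barrier, counted from the reactant at its lowest located minimum, by 7.0 kcal/mol.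

One question remains open: what separates the two ends of the path?

The calculation arrives at a reaction energy of 7.5 kcal/mol at B3LYP-D3(BJ)/def2-SVP in the gas phase, in electronic energy, between the minima at the two ends of the path.

The step closes with a reaction energy of 5.0 kcal/mol at ωB97M-V/def2-TZVP//B3LYP-D3(BJ)/def2-SVP in the gas phase, in electronic energy, between the minima at the two ends of the path.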